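`Clc1cccc([C:1](c2cccc(Cl)c2)=[O+:7][O-:3])c1.[OH2:4]`

The bonds to be made and broken, C1-O4, O3-H4 and O4-H4, are read from the two sides of `Clc1cccc([C:1](c2cccc(Cl)c2)=[O+:7][O-:3])c1.[OH2:4]>>Clc1cccc([C:1](c2cccc(Cl)c2)([O:7][OH:3])[OH:4])c1`. As drawn, from left to right, this step is an addition of the O-H bond of a single water or alcohol molecule across a carbonyl oxide, computed in the gas phase. The first reactant, `[O-:3][O+:7]=[C:1](c1cccc(Cl)c1)c1cccc(Cl)c1`, contains a chain of three atoms, C1, O7 and O3. C1 is doubly bonded to O7, which bears a formal positive charge, and O7 is singly bonded to the terminal atom O3, which bears a formal negative charge. C1 also carries two aryl groups, each a six-membered ring with one chlorine meta to the ring carbon attached to C1. The second reactant is water, `[OH2:4]`, with O4 as its oxygen and H4 as the hydrogen that reacts. The product side holds one neutral molecule, `[OH:3][O:7][C:1]([OH:4])(c1cccc(Cl)c1)c1cccc(Cl)c1`. The new bond C1-O4 joins the oxygen of the water to the carbon of the carbonyl oxide. H4 passes from O4 to O3: O4-H4 breaks and O3-H4 forms at the terminal oxygen of the chain. C1-O7 drops to a single bond, and the formal charges on O7 and O3 are gone from the drawing of the product. C1 now has four single bonds, to O4, to O7 and to one ring carbon of each aryl group. O4 belongs to a hydroxyl group on C1, and O7 and O3 make up a hydroperoxy group on the same carbon. A reaction energy is the difference between the separate, relaxed molecules of the two sides; the comparison is of electronic energies in the gas phase; the two levels differ in how the energy is computed, not in the structures: the geometries are those of B3LYP-D3(BJ)/def2-SVP. This step's reaction energy is -44.5 kcal/mol at M06-2X/def2-TZVP and -43.9 kcal/mol at ωB97M-V/def2-TZVP; that is a shift of +0.6 kcal/mol. For this class (95 counted steps), the same change of level shifts the reaction energy by +1.6 kcal/mol in the median, by +0.5 kcal/mol to +2.2 kcal/mol in eight of ten; among those counted, this step lies inside that span. On a further step of the class, the reaction energy at ωB97M-V/def2-TZVP is estimated as the one at M06-2X/def2-TZVP plus 1.6 kcal/mol, allowing 1.1 kcal/mol, that span's farthest reach from its median; the margin tells how well the one level can stand in for the other in this class, not how accurate either is. Applied to this step, the rule turns -44.5 kcal/mol into -42.9 kcal/mol (plus 1.6 kcal/mol); the calculation at ωB97M-V/def2-TZVP has -43.9 kcal/mol, 1.0 kcal/mol away, inside the margin.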